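`COc1cccc([CH2:5]/[CH:2]=[CH:1]\[CH:8]=[CH2:4])c1`

A benzene ring carries a methoxy group and, meta to it, a chain of five carbons, attached through C5. The reaction as drawn is `COc1cccc([CH2:5]/[CH:2]=[CH:1]\[CH:8]=[CH2:4])c1>>COc1cccc(/[CH:5]=[CH:2]\[CH:1]=[CH:8]/[CH3:4])c1`.

What sits on C5? This methylene carbon bears the benzene ring, H5, a second hydrogen and C2. The methoxy group stands on the ring, and none of the ring's six carbons is a reacting atom.

What sits on the rest of the chain? C2, C1 and C8 each carry one hydrogen and no other group, and C4 is a methylene end with two hydrogens. C2 and C1 share a double bond, drawn cis, with C5 and C8 on the same side of it. C8 and C4 share the second double bond, so the reactant holds a diene that runs from C2 to C4, with C5 attached at C2.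

What has to change to reach the product? The five chain carbons stand in the same sequence on both sides of the arrow, and no carbon-carbon bond forms or breaks. C5 holds one hydrogen in the product, and C4 has become a methyl group. H5 has therefore passed from one end of the chain to the other: H5-C5 breaks and H5-C4 forms. C5-C2 rises to a double bond, and so does C1-C8. C2-C1 drops to a single bond, and so does C8-C4.

What does the product look like as drawn? Its two double bonds are both drawn cis. Its diene now runs from C5 to C8, attached directly to the benzene ring at C5, and the methyl group stands on C8. Neither side of the arrow bears a formal charge.

How high is the barrier to this hydrogen shift?

Energies are electronic, at B3LYP-D3(BJ)/def2-SVP; the barrier is counted from the minimum at the reactant end of the path; each number in a solvent rests on single points at the gas-phase geometries and is set against the gas phase; 0.5 kcal/mol or less counts as about the same. The calculation finds a barrier of 30.7 kcal/mol in the gas phase for the passage of H5 from C5 to C4.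

For acetonitrile, the conductor-like model raises the barrier by 0.2 kcal/mol; SMD raises it by 0.3 kcal/mol: both count as about the same as in the gas phase. For toluene, the conductor-like model raises the barrier by 0.1 kcal/mol; SMD raises it by 0.1 kcal/mol: both count as about the same as in the gas phase. Acetonitrile and toluene leave the barrier about where the other does, 0.1 kcal/mol apart, both in the conductor-like model.

The charges are IAO charges. The named atoms are the chain carbons C5, C2, C1, C8 and C4 and the hydrogen H5, and at them H5-C5 breaks, H5-C4 forms, C5-C2 and C1-C8 rise to double bonds, and C2-C1 and C8-C4 drop to single bonds. The named atoms bear about as much charge, whatever its sign, at the transition state as at the reactant end of the path. Of every 100 steps computed alike whose named atoms bear about as much charge, signs aside, at the transition state, acetonitrile in the conductor-like model lowers the barrier in 48, leaves it about the same in 35 and raises it in 17: this step is one of the 35 with about the same barrier; in SMD acetonitrile leaves this step's barrier about the same.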